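`CC(=O)O/[CH:5]=[CH:4]/[CH:3]=[CH2:2].COC(=O)[CH:6]=[CH2:8]`

Let me run this one in my head. I begin with the ring of six reacting atoms: C2, C3, C4, C5 from the diene, C6 and C8 from the alkene. The diene is `CC(=O)O/[CH:5]=[CH:4]/[CH:3]=[CH2:2]`, with an acetoxy group on C5. The alkene is `COC(=O)[CH:6]=[CH2:8]`, with the methyl ester group on C6. I trace the changes around the ring. C2-C8 forms. C5-C6 forms. C3-C4 rises to a double bond. C2-C3 drops to a single bond. C4-C5 drops to a single bond. C8-C6 drops to a single bond. The diene is s-cis and the approach is endo. What comes out is the cyclohexene `COC(=O)[C@@H]1CCC=C[C@@H]1OC(C)=O`, with the ester and the acetoxy group on neighbouring ring carbons.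

Now my questions. How high is the saddle point? And which number do I mean when I say "the barrier"? There is one saddle point, yet several ways to quote it. I fix a convention before I quote anything: barriers are counted from the separated molecules; unless something else is named they are given in electronic energy, in the gas phase, at ωB97M-V/def2-TZVP//B3LYP-D3(BJ)/def2-SVP.

I take the bare value as my starting line. The calculation finds a 13.4 kcal/mol barrier in electronic energy above the separated molecules at ωB97M-V/def2-TZVP//B3LYP-D3(BJ)/def2-SVP in the gas phase.

A molecule keeps some vibrational energy even in its lowest vibrational state, and that remainder is what the next correction brings in. With that term included I get a 15.5 kcal/mol barrier in electronic energy with zero-point energy above the separated molecules at ωB97M-V/def2-TZVP//B3LYP-D3(BJ)/def2-SVP in the gas phase.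

I move one kind further. The saddle point then stands as a 14.5 kcal/mol barrier in enthalpy above the separated molecules at ωB97M-V/def2-TZVP//B3LYP-D3(BJ)/def2-SVP in the gas phase. Seen as a shift, going from electronic energy to enthalpy at B3LYP-D3(BJ)/def2-SVP in the gas phase raises the barrier, counted from the separated molecules, by 1.1 kcal/mol.

I move on again. I write down the result as a 29.6 kcal/mol barrier in free energy (harmonic, 1 atm) above the separated molecules at ωB97M-V/def2-TZVP//B3LYP-D3(BJ)/def2-SVP in the gas phase. For this move, going from electronic energy to free energy (harmonic, 1 atm) at B3LYP-D3(BJ)/def2-SVP in the gas phase raises the barrier, counted from the separated molecules, by 16.2 kcal/mol.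

What about the low modes? Treated the other way, the same saddle point has a 30.1 kcal/mol barrier in free energy (low modes after Grimme, 1 atm) above the separated molecules at ωB97M-V/def2-TZVP//B3LYP-D3(BJ)/def2-SVP in the gas phase.

The standard state is still open. I change it and keep the harmonic treatment, which yields a 27.7 kcal/mol barrier in free energy (harmonic, 1 M) above the separated molecules at ωB97M-V/def2-TZVP//B3LYP-D3(BJ)/def2-SVP in the gas phase. With both choices changed, the computed value is a 28.2 kcal/mol barrier in free energy (low modes after Grimme, 1 M) above the separated molecules at ωB97M-V/def2-TZVP//B3LYP-D3(BJ)/def2-SVP in the gas phase.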